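In `COC(=O)[C:6]1=[CH:5]C[CH:7]=[CH:9]1.CC(=O)OC[CH:1]=[O:4]>>COC(=O)[C:6]1=[CH:9][C@@H:7]2C[C@H:5]1[C@@H:1](COC(C)=O)[O:4]2` two bonds have to be made, C5-C1 and C7-O4. The carbon-oxygen double bond C1-O4 of the aldehyde drops to a single bond. In the five-membered ring, C5-C6 and C9-C7 drop to single bonds and C6-C9 rises to a double bond, which leaves the ester group on a doubly bonded ring carbon of the product. The acetoxymethyl group stays on C1, and the methylene carbon between C5 and C7 ends up as a one-atom bridge. The step drawn here, read from left to right, is a hetero-Diels-Alder reaction of a diene with a heterodienophile.

The saddle point of this step, an exo structure in which the reacting atoms form a ring of six atoms, and the minima on both sides were optimised at B3LYP-D3(BJ)/def2-SVP in the gas phase. Every other level here is a single point on those geometries. What barrier and what reaction energy does each level give for this one saddle point, and how large is each shift against the level of the geometry?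

Unless the sentence names something else, read every energy as electronic energy at B3LYP-D3(BJ)/def2-SVP in the gas phase and every barrier as measured from the separated molecules. For the optimised structures the calculation finds a barrier of 15.0 kcal/mol in electronic energy above the separated molecules at B3LYP-D3(BJ)/def2-SVP in the gas phase. The reaction as a whole carries a reaction energy of -12.4 kcal/mol in electronic energy between the separate, relaxed molecules of the two sides at B3LYP-D3(BJ)/def2-SVP in the gas phase.

The first single point yields a barrier of 22.5 kcal/mol in electronic energy above the separated molecules at B3LYP/6-31G(d)//B3LYP-D3(BJ)/def2-SVP in the gas phase. For the reaction as a whole it has a reaction energy of -6.3 kcal/mol in electronic energy between the separate, relaxed molecules of the two sides at B3LYP/6-31G(d)//B3LYP-D3(BJ)/def2-SVP in the gas phase. As a shift, from B3LYP-D3(BJ)/def2-SVP to B3LYP/6-31G(d)//B3LYP-D3(BJ)/def2-SVP the barrier, counted from the separated molecules, rises by 7.5 kcal/mol; both barriers are in electronic energy in the gas phase.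

The next level keeps this basis set and carries a dispersion term. Here the step has a barrier of 13.9 kcal/mol in electronic energy above the separated molecules at B3LYP-D3(BJ)/6-31G(d)//B3LYP-D3(BJ)/def2-SVP in the gas phase, and its two ends are separated by a reaction energy of -13.7 kcal/mol in electronic energy between the separate, relaxed molecules of the two sides at B3LYP-D3(BJ)/6-31G(d)//B3LYP-D3(BJ)/def2-SVP in the gas phase. Put as a shift, from B3LYP-D3(BJ)/def2-SVP to B3LYP-D3(BJ)/6-31G(d)//B3LYP-D3(BJ)/def2-SVP the barrier, counted from the separated molecules, falls by 1.1 kcal/mol; both barriers are in electronic energy in the gas phase.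

Two single points then share a second functional and differ in the basis set. The first of them returns a barrier of 19.9 kcal/mol in electronic energy above the separated molecules at M06-2X/6-311+G(d,p)//B3LYP-D3(BJ)/def2-SVP in the gas phase. Its figure for the whole reaction is a reaction energy of -14.0 kcal/mol in electronic energy between the separate, relaxed molecules of the two sides at M06-2X/6-311+G(d,p)//B3LYP-D3(BJ)/def2-SVP in the gas phase. From B3LYP-D3(BJ)/def2-SVP to M06-2X/6-311+G(d,p)//B3LYP-D3(BJ)/def2-SVP the barrier, counted from the separated molecules, rises by 4.9 kcal/mol; both barriers are in electronic energy in the gas phase.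

The second of the pair returns a barrier of 21.6 kcal/mol in electronic energy above the separated molecules at M06-2X/def2-TZVP//B3LYP-D3(BJ)/def2-SVP in the gas phase. The whole reaction here comes to a reaction energy of -12.8 kcal/mol in electronic energy between the separate, relaxed molecules of the two sides at M06-2X/def2-TZVP//B3LYP-D3(BJ)/def2-SVP in the gas phase. From B3LYP-D3(BJ)/def2-SVP to M06-2X/def2-TZVP//B3LYP-D3(BJ)/def2-SVP the barrier, counted from the separated molecules, rises by 6.6 kcal/mol; both barriers are in electronic energy in the gas phase.

The last single point keeps that basis set and has a third functional. It returns a barrier of 22.1 kcal/mol in electronic energy above the separated molecules at ωB97X-D/def2-TZVP//B3LYP-D3(BJ)/def2-SVP in the gas phase. The whole reaction comes to a reaction energy of -11.7 kcal/mol in electronic energy between the separate, relaxed molecules of the two sides at ωB97X-D/def2-TZVP//B3LYP-D3(BJ)/def2-SVP in the gas phase. From B3LYP-D3(BJ)/def2-SVP to ωB97X-D/def2-TZVP//B3LYP-D3(BJ)/def2-SVP the barrier, counted from the separated molecules, rises by 7.1 kcal/mol; both barriers are in electronic energy in the gas phase.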